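Question: which bonds change in the step `C[C:5]1=[C:9](C)[C@H:8](c2ccoc2)[C:6]1=O>>C[C:5](/[C:9](C)=[CH:8]\c1ccoc1)=[C:6]=O`, what stands on each side of it, and what can be carried over to a further step of its class?

C6-C8 breaks, C6-C5 and C9-C8 each rise to a double bond, and C5-C9 drops to a single bond. The step drawn here, read from left to right, is an electrocyclic ring opening of a cyclobutenone to a vinylketene. The reactant, `C[C:5]1=[C:9](C)[C@H:8](c2ccoc2)[C:6]1=O`, contains a four-membered carbocycle holding one ring double bond and one ketone group. In it, C5 and C9 each carry a methyl group, C6 carries the ketone oxygen, and C8 carries one hydrogen and a furan ring, joined through the ring carbon next but one to the furan oxygen. C8 is the one stereocentre drawn in the reactant. The product, `C[C:5](=[C:6]=O)/[C:9](C)=[CH:8]\c1ccoc1`, is an open chain. Its C6 is the central carbon of the ketene unit, double-bonded to both C5 and oxygen. Its C8 is an alkene carbon and no stereocentre: the drawn geometry of the C9-C8 double bond places the furan ring on the same side as C5, with the methyl group of C9 on the opposite side.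

A reaction energy is the difference between the minima at the two ends of the path; electronic energies in the gas phase are used throughout; both levels are run on one set of geometries, from B3LYP-D3(BJ)/def2-SVP. The reaction energy of this step is 3.5 kcal/mol at B3LYP-D3(BJ)/def2-SVP, 6.2 kcal/mol at ωB97M-V/def2-TZVP; the shift is +2.7 kcal/mol. Among the 127 steps counted for this class, the median shift is +3.3 kcal/mol, with eight of ten between +1.9 kcal/mol and +5.0 kcal/mol; this step, one of those counted, lies inside that span. For a further step of this class, the class's rule gives its reaction energy at ωB97M-V/def2-TZVP as the one at B3LYP-D3(BJ)/def2-SVP plus 3.3 kcal/mol, with a margin of 1.7 kcal/mol (how far the span above reaches from its median); the margin tells how well the one level can stand in for the other in this class, not how accurate either is. Worked on this step, 3.5 kcal/mol plus 3.3 kcal/mol makes 6.8 kcal/mol; at ωB97M-V/def2-TZVP the calculation gives 6.2 kcal/mol, 0.6 kcal/mol away, inside the margin.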